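A: The forecaster had the two drawn structures, the list of bonds that change, the level and the medium. It had no computed number of any kind. The reactant is `C1=N[CH2:8][CH2:6][O:3]1`, a five-membered ring, and the product is the open chain `[CH-]=[O+]/C=N\C`.

B: What do the drawings say about the atoms?

A: C6 sits in the ring between O3 and C8 and carries H6. C6-C8 breaks, C6-H6 breaks, and C8-H6 forms. In the product C8 is a methyl group on nitrogen, and C6 is bonded to O3 and one remaining hydrogen, with formal charges drawn on O3 and C6.

B: How did the forecaster get from there to a barrier?

A: The forecaster reasoned that two bonds at C6 are given up while one new bond to hydrogen and some extra carbon-oxygen bonding come back. It expected the product to lie high above the reactant on that count. The forecaster pictured the reverse step as a divalent carbon inserting into a methyl carbon-hydrogen bond. It reasoned that donation from the oxygen lone pair should leave that reverse step with a barrier of its own. The forward barrier was expected to be the one stacked on the other.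

B: And the geometry of the saddle point?

A: The forecaster argued that a step costing so much energy should have a late transition state. It expected the ring carbon-carbon bond to be largely broken there, and it expected H6 to sit between the two carbons, pulled away from C6 but still short of a finished bond to C8.

B: Then the calculation, starting with H6. Where does it begin?

A: The optimised reactant has C6-H6 measuring 1.10 Å at the reactant end of the path. At the saddle point the same bond appears as C6-H6 measuring 1.40 Å at the transition state. The forecast of 1.45 Å for C6-H6 came out 0.05 Å too long, which counts as a hit.

B: And the other side of the hydrogen?

A: On that side, C8-H6 at the transition state, 1.25 Å, is shorter than C6-H6, 1.40 Å. In the imaginary mode, which has a single imaginary frequency of 502i cm-1, the hydrogen motion shows up like this: of the stretching of the three forming and breaking bonds in the imaginary mode, C6-H6 makes up 61%.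

B: Now the ring bond.

A: It starts as C6-C8 measuring 1.55 Å at the reactant end of the path, and the saddle point has C6-C8 measuring 2.37 Å at the transition state. For this distance, the forecast of 2.15 Å for C6-C8 came out 0.22 Å too short.

B: Lengths are one measure. What about bond orders?

A: A convention is needed here: the bond orders are of Wiberg's kind, in the IAO basis and the charges are IAO charges, at B3LYP-D3(BJ)/def2-SVP. The ring bond is left with a C6-C8 bond order of 0.31 at the transition state, and the bond to oxygen shows a C6-O3 bond order of 1.15. Over the set, on average the three forming and breaking bonds stand at 63% of their change in bond order.

B: Does the path show any pause between these changes?

A: In the computed path, along the path the bonds change in one stage. The saddle point also has a synchronicity of 0.95 at the transition state.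

B: Which end of the path is the saddle point closer to?

A: The blind forecast that the transition state would be late holds: the transition state is late.

B: That leaves the energies. On what footing are they?

A: Throughout, the level is ωB97M-V/def2-TZVP//B3LYP-D3(BJ)/def2-SVP in the gas phase and the energies are given in electronic energy, unless something else is named; a barrier is counted from the minimum at the reactant end of the path. The open chain comes with a reaction energy in electronic energy between the minima at the two ends of the path at ωB97M-V/def2-TZVP//B3LYP-D3(BJ)/def2-SVP in the gas phase that comes to 79.5 kcal/mol.

B: And the climb to the saddle point?

A: The calculation gives a barrier in electronic energy above the minimum at the reactant end of the path at ωB97M-V/def2-TZVP//B3LYP-D3(BJ)/def2-SVP in the gas phase that comes to 89.5 kcal/mol. The blind forecast of 88.0 kcal/mol for the barrier in electronic energy above the minimum at the reactant end of the path at ωB97M-V/def2-TZVP//B3LYP-D3(BJ)/def2-SVP in the gas phase came out 1.5 kcal/mol too low, which counts as a hit.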